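At the reactant end of the path stand `CC(C)/[CH:8]=[S+:3]/[O-:7]` and `COC[C:5]#[C:9]C`. The sulfur partner has C8 doubly bonded to S3, and C8 also carries an isopropyl group and one hydrogen. S3 bears a formal positive charge and is singly bonded to O7, which bears a formal negative charge. The chain C8, S3, O7 therefore has two ends, C8 and O7, with S3 between them. The alkyne has a triple bond between C5 and C9; C5 carries a methoxymethyl group and C9 a methyl group. The two alkyne carbons bear different groups, so two pairings of C8 and O7 with C5 and C9 can be drawn.

The drawn product is `COC[C:5]1=[C:9](C)[C@@H:8](C(C)C)[S:3][O:7]1`. It contains a five-membered ring. Going round that ring, the atoms are C5, C9, C8, S3 and O7. The ring thus contains all three atoms of the chain and both alkyne carbons. Two bonds form: C8-C9, which links the isopropyl-bearing carbon to the methyl-bearing alkyne carbon, and O7-C5, which links the oxygen to the carbon with the methoxymethyl group. Each of them joins one end of the chain to one alkyne carbon. The methoxymethyl group ends up on the ring carbon bonded to O7, and the methyl group on the ring carbon bonded to C8. C8-S3 drops to a single bond. C9-C5, drawn triple in the alkyne, is drawn double in the product. In the drawn product neither S3 nor O7 bears a formal charge, and C8 is a stereocentre.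

As drawn, from left to right, this step is a 1,3-dipolar cycloaddition of a sulfine (a thiocarbonyl oxide) to an alkyne. This sulfine has two forms, and this step starts from the one with the larger group on carbon across from the oxygen; its barrier and reaction energy count from that form alone.

Unless something else is named, barriers are counted from the complex of the two partners and given in electronic energy, in the gas phase, at B3LYP-D3(BJ)/def2-SVP. The bond orders are of Wiberg's kind, in the IAO basis. Along the path the atoms to watch are C8 and C9, and O7 and C5. At 2% of the stretch of the path in which the bonds change, the electronic energy at B3LYP-D3(BJ)/def2-SVP in the gas phase is 9.4 kcal/mol above the complex of the two partners, with C8-C9 at 2.68 Å (bond order 0.06), O7-C5 at 2.53 Å (0.06). The path runs in one stage.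

Where does the transition state lie? The transition state lies at 38% of the stretch of the path in which the bonds change. How high does it stand? The step faces a 17.5 kcal/mol barrier at B3LYP-D3(BJ)/def2-SVP in the gas phase, in electronic energy, above the complex of the two partners. Beside it stands a 25.3 kcal/mol barrier at ωB97M-V/def2-TZVP//B3LYP-D3(BJ)/def2-SVP in the gas phase, in electronic energy, above the complex of the two partners. Does this transition state count as early or late? Early or late is judged here by the bond orders: on average the two forming bonds have come 30% of their way at the transition state (early under 40%, late over 60%), which makes it early; the place on the way, in per cent of the stretch, is a second measure.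

Then the atoms to follow remain C8 and C9, and O7 and C5. At 74% of the stretch of the path in which the bonds change, the electronic energy at B3LYP-D3(BJ)/def2-SVP in the gas phase is 8.1 kcal/mol below the complex of the two partners, with C8-C9 at 1.78 Å (bond order 0.85), O7-C5 at 1.75 Å (0.77). At 74% of that stretch the path is not yet at its end: the energy there lies 50.4 kcal/mol above the minimum at the product end of the path. The step carries a reaction energy of -58.5 kcal/mol at B3LYP-D3(BJ)/def2-SVP in the gas phase, in electronic energy, between the minima at the two ends of the path. The def2-SVP basis is too small for the bonds of oxidised sulfur. With the geometries unchanged, a better level, ωB97M-V/def2-TZVP, gives this step a reaction energy of -48.3 kcal/mol.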